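In `C/[CH:8]=[N+:3](/C)[O-:7].[CH2:4]=[O:9]>>C[C@H:8]1[N:3](C)[O:7][CH2:4][O:9]1`, C8 carries a methyl group and a hydrogen, while N3, formally positive, carries a second methyl group and O7, formally negative. C4 in the other molecule carries two hydrogens and a double bond to O9. Two bonds form, C8-O9 and O7-C4. C8-N3 drops to a single bond, and O9-C4 drops to a single bond. The product as drawn holds a five-membered ring.

As drawn, from left to right, this step is a 1,3-dipolar cycloaddition of a nitrone to a carbonyl group.

How high is the barrier of this step? What happens to that height from one kind of energy to the next? And from which point does the count begin?

The level is ωB97M-V/def2-TZVP//B3LYP-D3(BJ)/def2-SVP in the gas phase and the energies are given in electronic energy, unless something else is named; a barrier is counted from the separated molecules. On this convention the step has a barrier of 3.1 kcal/mol in electronic energy above the separated molecules at ωB97M-V/def2-TZVP//B3LYP-D3(BJ)/def2-SVP in the gas phase. The zero-point term comes next, with a barrier of 6.2 kcal/mol in electronic energy with zero-point energy above the separated molecules at ωB97M-V/def2-TZVP//B3LYP-D3(BJ)/def2-SVP in the gas phase. The enthalpy of activation is the difference in enthalpy between the saddle point and the starting species, the heat taken up at constant pressure on reaching the saddle point. Here the step carries a barrier of 4.8 kcal/mol in enthalpy above the separated molecules at ωB97M-V/def2-TZVP//B3LYP-D3(BJ)/def2-SVP in the gas phase. The next kind of energy brings a barrier of 18.0 kcal/mol in free energy (harmonic, 1 atm) above the separated molecules at ωB97M-V/def2-TZVP//B3LYP-D3(BJ)/def2-SVP in the gas phase. The treatment of the low modes comes after that, with a barrier of 18.0 kcal/mol in free energy (low modes after Grimme, 1 atm) above the separated molecules at ωB97M-V/def2-TZVP//B3LYP-D3(BJ)/def2-SVP in the gas phase. The standard state is the remaining setting, and the calculation gives a barrier of 16.1 kcal/mol in free energy (harmonic, 1 M) above the separated molecules at ωB97M-V/def2-TZVP//B3LYP-D3(BJ)/def2-SVP in the gas phase, and also a barrier of 16.1 kcal/mol in free energy (low modes after Grimme, 1 M) above the separated molecules at ωB97M-V/def2-TZVP//B3LYP-D3(BJ)/def2-SVP in the gas phase.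

All of these values count from the separated molecules. The two molecules also form a complex, a minimum at the reactant end of the path, and the count can begin there. From that minimum the saddle point stands at a barrier of 11.1 kcal/mol in electronic energy above the complex of the two partners at ωB97M-V/def2-TZVP//B3LYP-D3(BJ)/def2-SVP in the gas phase. The same starting point carries a barrier of 12.3 kcal/mol in electronic energy with zero-point energy above the complex of the two partners at ωB97M-V/def2-TZVP//B3LYP-D3(BJ)/def2-SVP in the gas phase and a barrier of 11.1 kcal/mol in enthalpy above the complex of the two partners at ωB97M-V/def2-TZVP//B3LYP-D3(BJ)/def2-SVP in the gas phase. Its free-energy counterpart is a barrier of 13.9 kcal/mol in free energy (low modes after Grimme, 1 atm) above the complex of the two partners at ωB97M-V/def2-TZVP//B3LYP-D3(BJ)/def2-SVP in the gas phase.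

How far apart do the two zeros lie? Counted from the complex of the two partners the barrier in electronic energy at B3LYP-D3(BJ)/def2-SVP in the gas phase is 10.3 kcal/mol higher than counted from the separated molecules. Keep basis-set superposition in mind: with a double-zeta basis, partners that sit close use each other's basis functions, so the complex and the saddle point both come out a few kcal/mol too low relative to the separated molecules.

And where does the step lead? The step has a reaction energy of -17.4 kcal/mol in electronic energy between the minima at the two ends of the path at ωB97M-V/def2-TZVP//B3LYP-D3(BJ)/def2-SVP in the gas phase. The path shows a reaction energy of -11.0 kcal/mol in electronic energy between the minima at the two ends of the path at B3LYP-D3(BJ)/def2-SVP in the gas phase.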